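The question is how high the barrier of the step `c1cc(ccc1CN(c1c(cc(cc1)NC(OC)=O)F)C[C:2]#[CH:7])F.C1CCCCC1[N:5]=[N+:4]=[N-:6]>>C1CC(CCC1)[n:5]1[cH:7][c:2](CN(c2ccc(NC(OC)=O)cc2F)Cc2ccc(F)cc2)[n:6][n:4]1` stands and how long C7-N5 and C2-N6 are at its transition state.

The forecaster thought that this alkyne had no conjugated acceptor to activate it. It reasoned that a methylene group insulated the amine nitrogen from the triple bond and that this nitrogen would offer only a weak inductive pull. The forecaster assumed that the fluorinated ring and the carbamate group were remote spectators. The step should then behave much like that of a simple alkyl azide with a simple terminal alkyne. The forecaster argued that the main cost would be distorting the two partners. It expected the azide to bend and the alkyne to bend away from linearity. The forecaster reasoned that the electronic energy would leave out the entropic penalty. It assumed that dispersion attraction between the large fragments would lower that energy a little.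

The forecaster then turned to the two forming bonds. It reasoned that a strongly exothermic step should have an early transition state with both bonds long. It expected only a modest difference between them. The forecaster thought that N5 carried a large coefficient in the azide's highest occupied orbital and that it would meet the open terminal carbon C7 readily. It expected the bond from N6 to C2 to fall slightly behind because of the methylene group next to C2. The forecaster concluded that C7-N5 would be the shorter of the two.

In the reactants C7 and C2 share a triple bond, and N5, N4 and N6 make up the azide. In the product C7-N5 and C2-N6 are new bonds of the triazole ring.

As drawn, the step is a cycloaddition of an azide to a terminal alkyne that gives the 1,4-triazole.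

The source of geometries and energies is OrbMol v2, a neural network potential. The potential stands in for ωB97M-V/def2-TZVPD. Geometries and energies both carry a correction from a small network taught on related steps at the potential's target DFT level.

Energies are gas-phase electronic energy, measured from the separated molecules.

For this step the calculation shows an activation barrier of 16.8 kcal/mol; the blind forecast of 19.0 kcal/mol for the barrier proved 2.2 kcal/mol too high. The overall change comes to a -77.2 kcal/mol reaction energy between the isolated, relaxed molecules of both sides. The path began from a single initial conformer.

Now the geometry of the saddle point. Bond orders (Wiberg) and charges come from GFN2-xTB. Within the alkyne unit the optimised structure has a bond order of 2.58 for C7-C2 at the transition state. Within the azide unit it has a bond order of 1.48 for N5-N4 and a bond order of 2.06 for N4-N6.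

Between the partners, the computed structure has C7-N5 of length 2.14 Å at the saddle point, beside a bond order of 0.26 for C7-N5. The forecast of 2.10 Å for C7-N5 lay 0.04 Å too short.

At the other alkyne carbon, the same structure has C2-N6 measuring 2.12 Å at the transition state, beside a bond order of 0.28 for C2-N6. The forecast of 2.20 Å for C2-N6 proved 0.08 Å too long.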